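In `C[C:8]1=[C:3](c2cccnc2)[CH2:6][O:7][S@:1](=O)[CH2:4]1>>C[C:8]([C:3](c1cccnc1)=[CH2:6])=[CH2:4].O=[S:1]=[O:7]` two bonds have to break, C4-S1 and C6-O7. As drawn, no bond forms between atoms that were apart. Read around the ring of the reactant, the atoms run C8, C3, C6, O7, S1, C4, so six atoms close it. C3 carries the pyridine ring and C8 the methyl group. S1 leaves with O7 and its second oxygen, and the four carbons C4, C8, C3 and C6 stay behind as the chain of the diene. In the drawn product C8-C3 drops to a single bond, C4-C8 and C3-C6 each rise to a double bond, and O7-S1 rises to a double bond.

As drawn, from left to right, this step is a retro-hetero-Diels-Alder loss of sulfur dioxide from a sultine to a diene.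

The saddle point and the minima on both sides were optimised at B3LYP-D3(BJ)/def2-SVP in the gas phase, and the other levels are single points on those geometries. At the saddle point the reacting atoms form a ring of six atoms, and its shape is exo. How high is the barrier at the level of the geometry, and what do the other levels give for this same saddle point?

Unless the sentence names something else, read every energy as electronic energy at B3LYP-D3(BJ)/def2-SVP in the gas phase and every barrier as measured from the reactant at its lowest located minimum. The optimisation level itself gives a 21.2 kcal/mol barrier in electronic energy above the reactant at its lowest located minimum at B3LYP-D3(BJ)/def2-SVP in the gas phase. With the dispersion term left out, the calculation on those geometries comes to a 21.7 kcal/mol barrier in electronic energy above the reactant at its lowest located minimum at B3LYP/def2-SVP//B3LYP-D3(BJ)/def2-SVP in the gas phase. The next level, with a new basis set, yields a 23.5 kcal/mol barrier in electronic energy above the reactant at its lowest located minimum at PBE0-D3(BJ)/def2-TZVP//B3LYP-D3(BJ)/def2-SVP in the gas phase. The remaining level, on that same basis set and on those geometries, stands at a 26.0 kcal/mol barrier in electronic energy above the reactant at its lowest located minimum at ωB97X-D/def2-TZVP//B3LYP-D3(BJ)/def2-SVP in the gas phase.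

What of the two sides as separate molecules? For the diene and sulfur dioxide set against the reactant, the calculation reports a 16.8 kcal/mol reaction energy in electronic energy between the separate, relaxed molecules of the two sides at B3LYP-D3(BJ)/def2-SVP in the gas phase. Its counterpart with the dispersion term left out is a 10.3 kcal/mol reaction energy in electronic energy between the separate, relaxed molecules of the two sides at B3LYP/def2-SVP//B3LYP-D3(BJ)/def2-SVP in the gas phase. The remaining two levels give a 15.0 kcal/mol reaction energy in electronic energy between the separate, relaxed molecules of the two sides at PBE0-D3(BJ)/def2-TZVP//B3LYP-D3(BJ)/def2-SVP in the gas phase and an 8.4 kcal/mol reaction energy in electronic energy between the separate, relaxed molecules of the two sides at ωB97X-D/def2-TZVP//B3LYP-D3(BJ)/def2-SVP in the gas phase.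

How far does each barrier lie from that of the geometry's own level? The dispersion term comes up for inspection at the start. At B3LYP-D3(BJ)/def2-SVP, in electronic energy, the D3(BJ) dispersion term moves the barrier, counted from the reactant at its lowest located minimum, by 0.5 kcal/mol: the two values count as about the same. The other two levels then take their turn, in the order used for the barriers. For the first of them, from B3LYP-D3(BJ)/def2-SVP to PBE0-D3(BJ)/def2-TZVP//B3LYP-D3(BJ)/def2-SVP the barrier, counted from the reactant at its lowest located minimum, rises by 2.3 kcal/mol; both barriers are in electronic energy in the gas phase. For the second, from B3LYP-D3(BJ)/def2-SVP to ωB97X-D/def2-TZVP//B3LYP-D3(BJ)/def2-SVP the barrier, counted from the reactant at its lowest located minimum, rises by 4.8 kcal/mol; both barriers are in electronic energy in the gas phase.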